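`O=[C:5]=[CH:4]F.C[Si](C)(C)OC[CH:6]=[O:3]>>C[Si](C)(C)OC[C@H:6]1[C@H:4](F)[C:5](=O)[O:3]1`

`C[CH:4]=[C:5]=O.C[Si](C)(C)OC[CH:6]=[O:3]>>C[Si](C)(C)OC[C@@H:6]1[C@@H:4](C)[C:5](=O)[O:3]1`

As drawn, from left to right, either reaction is a [2+2] cycloaddition of a ketene with a carbonyl compound to a beta-lactone.

The single change between the two structures is the group on C4: a fluorine atom in the fluoro member, a methyl group in the methyl member. Note for later: C4 is the substituted end of the ketene, carrying that group and one hydrogen, and C5 is its central carbon, doubly bonded to C4 and to the ketene oxygen. The partner in both members is one aldehyde: C6 is the carbonyl carbon, O3 its oxygen, and the carbon next to C6 is a methylene bearing an oxygen capped with a trimethylsilyl group. Two bonds form in both members: C4-C6 and C5-O3. C4-C5 drops to a single bond, and C6-O3 drops to a single bond. Nothing is drawn as breaking outright. C4 gains a bond here, so the changed group sits directly on a reacting atom. Each product is a four-membered lactone. Its ring runs C4, C6, O3, C5 and back to C4. C5 keeps its carbonyl oxygen outside the ring, and the silyl ether side chain stays intact on C6.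

The zero of both barriers is the separated molecules; a gap is called only where it is larger than 1.0 kcal/mol; each structure is the one optimised in the gas phase, with the solvent model added by a single-point calculation; the kind of energy and the level stay the same throughout: electronic energy, at B3LYP-D3(BJ)/def2-SVP.

In the gas phase the calculation gives 5.6 kcal/mol for the fluoro member and 16.1 kcal/mol for the methyl member: the fluoro member has the lower barrier, by 10.5 kcal/mol.

The barriers in a conductor-like polarizable continuum model of toluene are 6.5 kcal/mol for the fluoro member and 16.9 kcal/mol for the methyl member: the two lie 10.4 kcal/mol apart, and the fluoro member has the lower barrier.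

Set against the gas phase, the conductor-like model of toluene moves the fluoro member's barrier by +0.9 kcal/mol and the methyl member's by +0.8 kcal/mol; with its sign, as the methyl member's barrier less the fluoro member's, the gap reads +10.5 kcal/mol and then +10.4 kcal/mol: a move of 0.1 kcal/mol.

Among 458 counted pairs that 356 reactions of the class form, the sizes of the moves have these medians: 0.5 kcal/mol for a barrier, 0.3 kcal/mol for a gap; for eight of ten gaps the move is 0.7 kcal/mol or less; where the gap is called in the gas phase, in 335 pairs, the order holds in the conductor-like model of toluene in 318, turns in none and is too close to call in 17; this pair is one of those counted.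

With a further pair of the class in view, the estimate of the gap in the conductor-like model of toluene is the gap in the gas phase, to within 0.7 kcal/mol in eight cases of ten; the barriers themselves move somewhat further: 0.5 kcal/mol in the median against 0.3 kcal/mol, less than twice as far; what is counted is what the change of medium does to a pair's gap, not the error of the continuum model.

Here the gap moves by 0.1 kcal/mol, which is within the allowance of 0.7 kcal/mol; the pair's order holds: the fluoro member has the lower barrier in the gas phase and in the conductor-like model of toluene.

How often such an estimate holds was counted on some computed cases of the class; for further cases it may hold less often.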